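`C[C@@]1(CO)C[C@H:8]2[CH:1]=[N:5][C@@H:6]1[N:7]=[N:9]2`

Two bonds have to break, C8-N9 and N7-C6, and nothing new forms between atoms that start apart. The rest is a change of order along atoms that stay joined: C8-C1 rises to a double bond, C6-N5 rises to a double bond, N5-C1 drops to a single bond, and N9-N7 rises to a triple bond. All of this is one step.

Starting material: `C[C@@]1(CO)C[C@H]2C=N[C@@H]1N=N2`, with labels `C[C@@]1(CO)C[C@H:8]2[CH:1]=[N:5][C@@H:6]1[N:7]=[N:9]2`. It is a bicycle: two bridgehead carbons linked by three bridges of two atoms each, and every ring in the drawing is six-membered. The bridgeheads are C6 and C8, each carrying one hydrogen. One bridge is C1 and N5, joined by a double bond, with C1 on C8 and N5 on C6; C1 carries one hydrogen. Another is N7 and N9, also joined by a double bond, with N7 on C6 and N9 on C8. The remaining bridge is all carbon: a quaternary carbon on C6 and a methylene on C8. The quaternary carbon carries the molecule's only substituents, a methyl group and a hydroxymethyl group, and neither group has a bond on the list of changes.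

Products: N7 and N9 leave as dinitrogen, `N#N`. What remains is `C[C@]1(CO)[CH:6]=[N:5][CH:1]=[CH:8]C1`, a six-membered ring holding one nitrogen and two double bonds. Going round it: N5, C6, the quaternary carbon, the methylene, C8, C1, and back to N5. The methyl and hydroxymethyl groups both stay on the quaternary carbon, which is still bonded to C6, now the ring carbon double-bonded to N5. The methylene is still bonded to C8, now one end of the carbon-carbon double bond. C6 and C8 are stereocentres in the reactant and not in the product; the quaternary carbon is one in both.

40 reactions that we have computed ourselves make up a card of this reaction's class: each, as drawn, a retro-Diels-Alder loss of dinitrogen from the bicyclic adduct of an azine and an alkene, each with a path that joins its two ends; all of them start from the adduct of a 1,2,4-triazine and a 1,1-disubstituted alkene. The level is ωB97M-V/def2-TZVP//B3LYP-D3(BJ)/def2-SVP in the gas phase, the energies are electronic, and a barrier counts from the minimum at the reactant end of the path. The card's barriers have a median of 10.2 kcal/mol; eight of ten lie between 9.3 kcal/mol and 11.2 kcal/mol. How far such an estimate carries, the members show: left out in turn and given the median of the others, they are missed by 0.7 kcal/mol on the mean; for 100% of them the estimate lies within two kcal/mol. Made without this reaction, the estimate is 10.2 kcal/mol. Its calculated barrier is 11.2 kcal/mol. Against the card's middle eight tenths this barrier lies at the span's upper edge. The estimate is 1.0 kcal/mol too low; this miss is about as large as the card's mean error, 0.7 kcal/mol. At the saddle point, C8-N9: between 1.80 Å and 1.87 Å in eight of ten of the card's reactions, 1.82 Å by the card's estimate, 1.86 Å in the calculation; N7-C6: between 1.77 Å and 1.84 Å in eight of ten of the card's reactions, 1.82 Å by the card's estimate, 1.79 Å in the calculation. By how far its bonds have changed, this is an early transition state.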